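Let us begin with what we can read off the board. We have a four-membered ring with a ketone in it and a bromine on the carbon across from the carbonyl, written `O=[C:3]1[CH2:7][C@@H:8](Br)[CH2:4]1`. C3 is the carbonyl carbon. C7 and C4 are the two methylene groups on either side of it, and both of them are bonded to C8, the carbon that carries the bromine. As drawn, from left to right, this step is a [2+2] cycloreversion of a cyclobutanone to a ketene and an alkene. The drawing asks for two ring bonds to break, C7-C8 and C4-C3. C3-C7 rises to a double bond, and C8-C4 rises to a double bond. One fragment is the ketene `C=C=O`, and the other is the alkene `[CH2:4]=[CH:8]Br`, with the bromine still on C8. No bond is drawn as forming between the two fragments.

Before any number appears, let us follow what someone holding only these structures would reason. The forecaster reasoned that strong single bonds would have to stretch before the new double bonds could repay anything. It concluded that the barrier would be paid almost entirely by that stretching.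

Which ring bond should go first was the next thing to weigh. The forecaster argued that breaking C7-C8 would put developing radical or partial-charge character on C7 and on C8. C7 should be able to delocalize that character into the neighbouring carbonyl, and C8 should draw help from the lone pairs of its bromine. Breaking C4-C3 would instead put that character on a plain methylene and on the carbonyl carbon, which the forecaster judged less favourable for the growing ketene. So C7-C8 should lengthen earlier, with C4-C3 following once the pi bond between C3 and C7 had begun to form.

The forecaster thought that the bromine would impose a clearly asynchronous motion. It pictured a path in two stages: a first stage of C7-C8 cleavage with some pi bonding at C3-C7, and a second in which C4-C3 would let go and the C8-C4 double bond would complete. Both stages would pass through a single transition state. The forecaster judged that the second bond would still be largely intact there. It expected that transition state to sit roughly midway between reactant and products.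

Now we walk along the path with the calculation in hand, and we fix our terms on the board. Unless something else is named, an energy here is an electronic energy at B3LYP-D3(BJ)/def2-SVP in the gas phase, and a barrier is counted from the minimum at the reactant end of the path. The charges are IAO charges and the bond orders are of Wiberg's kind, in the IAO basis.

Our opening stop asks us to look at the two ring bonds and at the energy they stand at. At 27% of the stretch of the path in which the bonds change the electronic energy at B3LYP-D3(BJ)/def2-SVP in the gas phase is 40.5 kcal/mol above the minimum at the reactant end of the path, with C7-C8 at 2.18 Å (bond order 0.71), C4-C3 at 1.55 Å (0.90).

Now we go on to the summit. Where along the path does it lie? The transition state comes at 59% of the stretch of the path in which the bonds change. The blind forecast that the transition state would be central holds: judged by how far the bond changes have come, the transition state is central. At that summit we read those two ring bonds again: at 59% of the stretch of the path in which the bonds change the electronic energy at B3LYP-D3(BJ)/def2-SVP in the gas phase is 53.8 kcal/mol above the minimum at the reactant end of the path, with C7-C8 at 2.63 Å (bond order 0.32), C4-C3 at 1.71 Å (0.65). The point at 59% of that stretch is not the path's end: its energy stands 29.9 kcal/mol above the minimum at the product end of the path. For the step as drawn we write down a reaction energy in electronic energy between the minima at the two ends of the path at B3LYP-D3(BJ)/def2-SVP in the gas phase that comes to 23.9 kcal/mol.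

How high is the climb? The calculation finds a barrier of 53.8 kcal/mol in electronic energy above the minimum at the reactant end of the path at B3LYP-D3(BJ)/def2-SVP in the gas phase. Right beside it on the board stands a barrier of 60.7 kcal/mol in electronic energy above the minimum at the reactant end of the path at ωB97M-V/def2-TZVP//B3LYP-D3(BJ)/def2-SVP in the gas phase. On the height of the climb, the blind forecast of 50.0 kcal/mol for the barrier in electronic energy above the minimum at the reactant end of the path at B3LYP-D3(BJ)/def2-SVP in the gas phase was 3.8 kcal/mol too low.

Which of the two ring bonds moves when? C7-C8 is half changed at 46% of the stretch of the path in which the bonds change, and C4-C3 is half changed at 68% of that stretch. At the summit, C7-C8 is further along than C4-C3 at the transition state. Turning to the sequence, the blind forecast that C7-C8 would change before C4-C3 along the path holds: along the path C7-C8 changes before C4-C3. The forecast that the path would run in two stages does not hold: along the path the bonds change in one stage.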